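The question is how high the barrier of the step `COC/[N:4]=[CH:8]/[C:7](C)=[C:5](C)[CH3:9]>>COC[NH:4]/[CH:8]=[C:7](/C)[C:5](C)=[CH2:9]` stands and what "the barrier" means for it. N4 carries a methoxymethyl group and is double-bonded to C8, which bears one hydrogen. C8 is joined to C7, which carries a methyl group and is double-bonded to C5. C5 carries two methyl groups, and one of them is C9, the carbon that holds H9. Reading the two sides against each other, H9-C9 breaks and H9-N4 forms. C9-C5 rises to a double bond, C7-C8 rises to a double bond, C5-C7 drops to a single bond and C8-N4 drops to a single bond.

The step drawn here, read from left to right, is a [1,5] sigmatropic shift of hydrogen from a methyl group, cis to the imine carbon and facing the lone pair of nitrogen, to the nitrogen of a 1-azadiene, giving a dienamine.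

From the structures alone, one would expect a concerted shift with no intermediate. The forecaster reasoned that the methyl carbon-hydrogen bond would be strong. The forecaster thought the geometry would have to be nearly planar. It judged that nitrogen would be a somewhat better acceptor than carbon. It expected a barrier somewhat below that of an all-carbon shift.

For the energy of the step, the forecaster reasoned that an imine would be more stable than its enamine tautomer. It argued that a highly substituted double bond would be traded for a poorly substituted one. The forecaster expected enamine conjugation to offset part of this cost. It concluded that the step would be endothermic.

Unless the sentence names something else, read every energy as electronic energy at ωB97M-V/def2-TZVP on geometries from B3LYP-D3(BJ)/def2-SVP in the gas phase and every barrier as measured from the reactant at its lowest located minimum. The calculation gives a barrier that comes to 30.0 kcal/mol in electronic energy above the reactant at its lowest located minimum at ωB97M-V/def2-TZVP//B3LYP-D3(BJ)/def2-SVP in the gas phase. The blind forecast of 33.0 kcal/mol for the barrier in electronic energy above the reactant at its lowest located minimum at ωB97M-V/def2-TZVP//B3LYP-D3(BJ)/def2-SVP in the gas phase came out 3.0 kcal/mol too high.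

The same saddle point carries other numbers in other kinds of energy. Zero-point energy is the vibrational energy that a molecule keeps even at absolute zero. Including this term, the step has a barrier that comes to 27.2 kcal/mol in electronic energy with zero-point energy above the reactant at its lowest located minimum at ωB97M-V/def2-TZVP//B3LYP-D3(BJ)/def2-SVP in the gas phase. Next comes a barrier that comes to 26.5 kcal/mol in enthalpy above the reactant at its lowest located minimum at ωB97M-V/def2-TZVP//B3LYP-D3(BJ)/def2-SVP in the gas phase. The free-energy count brings a barrier that comes to 28.5 kcal/mol in free energy (harmonic, 1 atm) above the reactant at its lowest located minimum at ωB97M-V/def2-TZVP//B3LYP-D3(BJ)/def2-SVP in the gas phase. With the low modes treated apart, the step has a barrier that comes to 28.1 kcal/mol in free energy (low modes after Grimme, 1 atm) above the reactant at its lowest located minimum at ωB97M-V/def2-TZVP//B3LYP-D3(BJ)/def2-SVP in the gas phase. The standard state is the remaining setting, and here the step shows a barrier that comes to 28.1 kcal/mol in free energy (low modes after Grimme, 1 M) above the reactant at its lowest located minimum at ωB97M-V/def2-TZVP//B3LYP-D3(BJ)/def2-SVP in the gas phase.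

The zero of the count can move as well. Placed on the path itself, it gives a barrier that comes to 26.2 kcal/mol in electronic energy above the minimum at the reactant end of the path at ωB97M-V/def2-TZVP//B3LYP-D3(BJ)/def2-SVP in the gas phase.

That leaves where the step leads. The step has a reaction energy of -0.6 kcal/mol in electronic energy between the minima at the two ends of the path at B3LYP-D3(BJ)/def2-SVP in the gas phase. It shows a reaction energy of -1.6 kcal/mol in electronic energy between the minima at the two ends of the path at ωB97M-V/def2-TZVP//B3LYP-D3(BJ)/def2-SVP in the gas phase. It also has a reaction energy of 2.2 kcal/mol in electronic energy between the reactant and the product, each at its lowest located minimum at ωB97M-V/def2-TZVP//B3LYP-D3(BJ)/def2-SVP in the gas phase. The blind forecast of 6.0 kcal/mol for the reaction energy in electronic energy between the reactant and the product, each at its lowest located minimum at ωB97M-V/def2-TZVP//B3LYP-D3(BJ)/def2-SVP in the gas phase came out 3.8 kcal/mol too high.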